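`C[CH2:5][CH:9]=O.O[NH2:8]`

Student: When hydroxylamine meets propanal and ethane comes off, what happens to the four changing bonds on the way, and how high is the climb?

Tutor: Begin with the bookkeeping. C9-N8 forms and C5-H8 forms; N8-H8 breaks and C5-C9 breaks. The partners are `C[CH2:5][CH:9]=O` and `O[NH2:8]`. C9 is the aldehyde carbon, which carries the oxygen by a double bond, and C5 is the methylene carbon next to it. N8 is the nitrogen of the second partner; it holds the hydroxyl group and the hydrogen H8. The products are `C[CH3:5]` and `O=[CH:9][NH:8]O`. So the ethyl group leaves C9 and takes H8 with it, while N8 takes the place of that group on C9. The oxygen on C9 stays where it is drawn on both sides.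

Now look at which atoms are involved: C5, C9, N8 and H8. Each of them stands at the end of one bond that is made and of one that is given up, so at the transition state the reacting atoms form a ring of four atoms.

That leaves the questions for the walk along the path. Where do the atoms stand at a point on the reactant side, and what does that point cost? Does H8 let go of N8 while it is taken up by C5, or are these separate events? Where does the transition state lie? How high is it?

Two conventions come before any number. One concerns bonding: bond orders are Wiberg bond orders in the IAO basis. The other concerns energy: unless something else is named, an energy here is an electronic energy at B3LYP-D3(BJ)/def2-SVP in the gas phase, and a barrier is counted from the complex of the two partners.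

Start on the reactant side and look at all four distances around the ring, with an eye on the pair C9 and N8 and on the gap between C5 and H8. The computed path shows that at 26% of the stretch of the path in which the bonds change the electronic energy at B3LYP-D3(BJ)/def2-SVP in the gas phase is 14.4 kcal/mol above the complex of the two partners, with C5-H8 at 2.50 Å (bond order 0.00), C9-N8 at 1.78 Å (0.52), N8-H8 at 1.03 Å (0.90), C5-C9 at 1.60 Å (0.93).

Next comes the hydrogen. H8 has two partners in this ring, N8 and C5. On this question the calculation finds that along the path N8-H8 and C5-H8 change together.

As for the top of the path, the transition state lies at 63% of the stretch of the path in which the bonds change. Its height comes out as a 67.0 kcal/mol barrier in electronic energy above the complex of the two partners at B3LYP-D3(BJ)/def2-SVP in the gas phase. A single-point energy on the same geometry gives a 70.7 kcal/mol barrier in electronic energy above the complex of the two partners at ωB97M-V/def2-TZVP//B3LYP-D3(BJ)/def2-SVP in the gas phase.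

Finally, go to the product end and read the same four distances again, now asking which atoms hold H8 and C9. There, at 97% of the stretch of the path in which the bonds change the electronic energy at B3LYP-D3(BJ)/def2-SVP in the gas phase is 11.9 kcal/mol above the complex of the two partners, with C5-H8 at 1.07 Å (bond order 0.91), C9-N8 at 1.41 Å (1.11), N8-H8 at 1.90 Å (0.02), C5-C9 at 2.54 Å (0.02).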